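`CC1(C)CN(C(=O)[CH2:10][N:8]2[C@@H:1]([CH2:3]NCCO)[CH2:7][NH:5][C@H:9]([CH3:4])[CH2:2]2)c2cc(Cc3ccc(F)cc3)cnc21`

We begin with the rings on the board: a pyridine fused to a saturated nitrogen ring, whose ring carbon carries a pair of methyl groups, and a fluorophenyl ring hung from the pyridine through a methylene bridge. The amide nitrogen of the fused ring leads through a carbonyl to C10, and C10 joins N8 of a piperazine. Here is the whole molecule: `CC1(C)CN(C(=O)[CH2:10][N:8]2[C@@H:1]([CH2:3]NCCO)[CH2:7][NH:5][C@H:9]([CH3:4])[CH2:2]2)c2cc(Cc3ccc(F)cc3)cnc21`. What happens here is a piperazine ring leaving its chair. We trace the moving part around the ring as C9-C2-N8-C1-C7-N5, and the bond N5-C9 closes it. C4 is the methyl group on C9, and C3 starts the aminoethanol arm on C1. The origin of both geometries and energies is a neural network potential named OrbMol v2. We mark the ring positions first. In the chair, C4 on C9 is equatorial, C10 on N8 is axial, C3 on C1 is equatorial and H5 on N5 is axial. Whether this chair is the lower of the two was not computed. The ring begins as a chair and finishes as a twist-boat.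

The forecaster began from the bare ring, reasoning that its nitrogens made torsional costs a little lower than in a cyclohexane, and took that parent as the baseline for both the crest and the twist-boat. The equatorial methyl C4 and the equatorial arm C3 looked comfortable at the start and seemed able to tilt into flagpole-free positions at little cost. The amide-bearing arm C10 on N8 was judged the awkward one, axial over the axial hydrogens on C7 and C9, and leaving the chair was thought to ease those contacts, taking something off both crest and end. H5 on N5 was dismissed as small and easily inverted. The flexible aminoethanol arm and the amide carbonyl were seen forming internal hydrogen bonds that roughly cancelled if they persisted along the path, while some loss of contact during the twist kept the energy from falling much further. The forecaster therefore committed to a barrier a little under the parent value and a twist-boat a little under the parent's end as well.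

Now we turn to the calculation and write the numbers beside the sketch. Gas-phase electronic energy is meant, counted from the first minimum, where nothing else is named. The ring pays a climb of 9.4 kcal/mol in electronic energy to the saddle point. The path began from one starting conformer. The forecast of 10.0 kcal/mol for the barrier in electronic energy proved 0.6 kcal/mol too high. The vibrational sums give a free energy barrier of 9.3 kcal/mol at 298 K (low modes after Grimme). We move on to the end of the path. The end lies 5.8 kcal/mol above the start in electronic energy. The forecast of 5.0 kcal/mol for the end minus the start in electronic energy proved 0.8 kcal/mol too low. In free energy at 298 K the end lies at 6.1 kcal/mol against the start. The board now carries 3.6 kcal/mol in electronic energy for the reverse step. What does N8 do along the way? The angle sum at N8 reads 335° in the transition state, against about 335° in the chair and about 335° in the twist-boat. How deep does the ring pucker at each point? In the chair the total pucker of the ring is 0.53 Å, at the transition state 0.56 Å, in the twist-boat 0.77 Å. The potential imitates ωB97M-V in def2-TZVPD. We mark the twist-boat as the last point of this path, with C4, C10 and C3 on their original ring atoms. The other chair lies beyond this step and was not calculated.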